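How high a barrier does this sulfoxide have to cross, and what does its transition state look like?

On seeing `C[S@:5](=[O:6])[CH2:3]/[CH:9]=[CH:7]/c1ccc(C(F)(F)F)cc1>>C[S:5][O:6][C@H:7](c1ccc(C(F)(F)F)cc1)[CH:9]=[CH2:3]`, the forecaster thought of a single shift through a ring of five atoms. Before we go on with that reasoning, let us read the drawing slowly together.

The step drawn here, read from left to right, is a [2,3]-sigmatropic rearrangement of an allylic sulfoxide or selenoxide (the Mislow-Evans type).

On the left, sulfur S5 carries a methyl group, the oxygen O6 and the methylene carbon C3. C3 is joined to C9, and C9 is double-bonded to C7, which carries an aryl ring with a trifluoromethyl group on it. On the right, S5 still has its methyl group and is singly bound to O6, O6 is bound to C7, and C9 and C3 make a terminal vinyl group. Walk from S5 to C3, on to C9 and C7, and across to O6, and you can close the loop at S5. Now read across the arrow. C7-O6 forms and C3-S5 breaks. C9-C3 rises to a double bond. C7-C9 drops to a single bond. S5-O6 drops to a single bond as well.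

Now back to the forecaster. The forecaster reasoned that the step would cost the conjugation between the alkene and the aryl ring. It concluded that the step should therefore be uphill. The forecaster inferred that an uphill step should have a late transition state resembling the product. Such a structure would have C3-S5 well stretched and C7-O6 already fairly short. For the barrier, the forecaster assumed that this kind of ring shift would have an intrinsic barrier of its own. The forecaster thought that the trifluoromethyl group would pull electron density out of the ring. It argued that oxygen arriving at C7 would leave some positive character on that benzylic carbon. An electron-poor ring should then raise the barrier. The forecaster concluded that the lost conjugation and the deactivated ring should each add to the intrinsic barrier. From this the forecaster inferred a figure for the barrier and a figure for each of the two lengths.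

Now let us go to the calculation, one item at a time. Unless something else is named, an energy here is an electronic energy at PBE0-D3(BJ)/def2-TZVP on geometries from B3LYP-D3(BJ)/def2-SVP in the gas phase and a barrier is counted from the reactant at its lowest located minimum. The path has a single stage, and the saddle point has a single imaginary frequency of 189i cm-1.

Start with the energies. For the whole step the calculation places an 8.6 kcal/mol reaction energy in electronic energy between the reactant and the product, each at its lowest located minimum at PBE0-D3(BJ)/def2-TZVP//B3LYP-D3(BJ)/def2-SVP in the gas phase. The climb itself is then a barrier that comes to 23.2 kcal/mol in electronic energy above the reactant at its lowest located minimum at PBE0-D3(BJ)/def2-TZVP//B3LYP-D3(BJ)/def2-SVP in the gas phase. The blind forecast of 24.0 kcal/mol for the barrier in electronic energy above the reactant at its lowest located minimum at PBE0-D3(BJ)/def2-TZVP//B3LYP-D3(BJ)/def2-SVP in the gas phase turned out 0.8 kcal/mol too high, which counts as a hit.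

Next come the lengths of the breaking bond and the forming bond. The calculation starts the breaking bond with C3-S5 at 1.90 Å at the reactant end of the path and then has C3-S5 at 2.61 Å at the transition state. The forecast of 2.40 Å for C3-S5 turned out 0.21 Å too short. The forming bond finishes with C7-O6 at 1.43 Å at the product end of the path, and the optimised structure shows C7-O6 at 2.05 Å at the transition state. The forecast of 2.05 Å for C7-O6 turned out exactly right, which counts as a hit.

That leaves the shape of the saddle point, and here you need one convention: bond orders are Wiberg bond orders in the IAO basis and charges are IAO charges, at B3LYP-D3(BJ)/def2-SVP. The forming bond and the breaking bond show C7-O6 with a bond order of 0.37 at the transition state and C3-S5 with a bond order of 0.27. The ring also has C9-C3 with a bond order of 1.58, C7-C9 with a bond order of 1.34 and S5-O6 with a bond order of 1.15.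

The charges on sulfur and oxygen belong here too. The calculation pairs a charge of 1.03 e on S5 at the reactant end of the path with a charge of 0.63 e on S5 at the transition state. It likewise pairs a charge of -0.86 e on O6 at the reactant end of the path with a charge of -0.68 e on O6 at the transition state.

Now put the bond orders on a common scale, from one end of the path to the other. Here C7-O6 has made 37% of its change in bond order, and C3-S5 has made 66% of its change in bond order. On average the two forming and breaking bonds stand at 52% of their change in bond order. Turning to the motion itself, C7-O6 makes up 58% of the stretching of the two forming and breaking bonds in the imaginary mode, and C3-S5 makes up 42% of the stretching of the two forming and breaking bonds in the imaginary mode. At the transition state, C7-O6 is less advanced than C3-S5, and along the path C3-S5 changes before C7-O6. The blind forecast that the transition state would be late does not hold: the transition state is central.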